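The step as drawn is `N=[C:9](N)[NH2:1].C/[CH:2]=[CH:8]\O>>[H]/N=[C:9](/N)[CH:2](C)[CH:8](O)[NH2:1]`: C9 of guanidine carries an imino group and two amino groups, one of which is N1, while in the enol C2 carries a methyl group and one hydrogen, and C8 carries a hydroxyl group and one hydrogen, with a double bond joining C2 and C8. Sorted by what happens to the bonds, this step stands with steps that start from two molecules, from a public data set, recomputed alike, in which likewise a carbon-carbon bond forms, a carbon-nitrogen bond forms, a carbon-nitrogen bond breaks and a carbon-carbon double bond becomes a single bond. The class takes in which changing bonds share an atom and leaves out all else in a structure; in size the members go up to 10 non-hydrogen atoms. The reacting atoms are C9 and N1 from guanidine and C2 and C8 from the enol. C9-N1 breaks, and the amino nitrogen N1 passes to the enol carbon that holds the hydroxyl group, where C8-N1 forms. C2-C9 forms at the enol carbon that holds the methyl group. C8-C2 drops to a single bond. At the saddle point these reacting atoms form a ring of four atoms. The two enol carbons thereby enter between C9 and N1. In the open-chain product, C8 bears a hydroxyl group and an amino group on the same carbon, C2 is a branch point bonded to the methyl group, C8 and C9, and C9 is an amidine carbon. On geometries from B3LYP-D3(BJ)/def2-SVP throughout: electronic energies in the gas phase, with barriers from the separated molecules. This step's barrier is 57.6 kcal/mol at B3LYP-D3(BJ)/def2-SVP and 61.5 kcal/mol at ωB97M-V/def2-TZVP: it moves by +3.9 kcal/mol. Among the 217 steps of its class computed alike the median move is +3.7 kcal/mol; between +2.1 kcal/mol and +5.5 kcal/mol lie eight of ten: this step lies inside that span. In eight of ten or more of these steps the class's median, added to the barrier at B3LYP-D3(BJ)/def2-SVP, gave the barrier at ωB97M-V/def2-TZVP to within 1.8 kcal/mol: on a next step of the class computed alike allow for that much. This step's own barriers, 57.6 kcal/mol at B3LYP-D3(BJ)/def2-SVP and 61.5 kcal/mol at ωB97M-V/def2-TZVP, differ by 3.9 kcal/mol; adding the median gives 61.3 kcal/mol and leaves 0.2 kcal/mol: within the allowance. This step is itself among the 217 steps counted.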